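`C/[C:3](N)=[C:8](/C)[C:9](C)(C)[OH:1]`

Question: what does replacing the hydrogen on C3 by a methyl group do to the barrier and to the transition state of this shift of a hydroxyl group from C9 to C3?

The methyl member reads `C/[C:3](N)=[C:8](/C)[C:9](C)(C)[OH:1]>>C[C:3](N)([OH:1])[C:8](C)=[C:9](C)C`, the hydrogen member `C/[C:8](=[CH:3]\N)[C:9](C)(C)[OH:1]>>C[C:8]([CH:3](N)[OH:1])=[C:9](C)C`. In both reactants O1 sits on C9, which also carries two methyl groups and is bonded to C8. C8 bears one methyl group and is double-bonded to C3. C3 bears the amino group and, beside it, the one group that varies. The varied group thus stands directly on an atom that receives a bond. Between reactant and product C3-O1 forms and C9-O1 breaks. C8-C3 drops to a single bond, and C9-C8 rises to a double bond. The four reacting atoms form a ring at the transition state.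

The forecaster pictured the three-carbon frame as taking on positive charge at the transition state. It reasoned that a methyl group on C3 would stabilise that charge and would ease the loosening of the bond from C9 to O1. The forecaster thought that gathering methyl, amino and the incoming oxygen around C3 would work against this. The forecaster judged the electronic effect to outweigh the other, so it expected the methyl member to have the lower barrier.

For the energies a convention is needed: what follows is electronic energy at B3LYP-D3/TZVP in the gas phase wherever nothing else is named, with each barrier counted from the reactant as the data set optimised it on its own. The energies are the RGD1 data set's own, at B3LYP-D3/TZVP; the set assigned each saddle point to its reaction with a trained classifier and reports no path followed from any of them at a DFT level; bond orders and charges are ours, at B3LYP-D3(BJ)/def2-SVP on the data set's geometries. On the two barriers the calculation finds that the barrier in electronic energy at B3LYP-D3/TZVP in the gas phase (above the reactant as the data set optimised it on its own) of the methyl member and that of the hydrogen member lie 0.8 kcal/mol apart, which counts as about the same. On the barriers of the two members: the blind forecast that the methyl member would have the lower barrier does not hold: the barrier in electronic energy at B3LYP-D3/TZVP in the gas phase (above the reactant as the data set optimised it on its own) for the hydrogen member, 48.1 kcal/mol, and that for the methyl member, 47.3 kcal/mol, are about the same.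

Now the two transition states, bond by bond; bond orders are Wiberg bond orders in the IAO basis, at B3LYP-D3(BJ)/def2-SVP on the data set's geometries. The varied group stands on C3. The bond to ask about is C3-O1, set against its counterpart C9-O1. In the calculation C9-O1 is further along than C3-O1 at the transition state of the methyl member, and at the transition state of the hydrogen member, C9-O1 is further along than C3-O1. Setting the members side by side, the calculation finds that the two members are about the same in the mean share of their change in bond order that the two forming and breaking bonds have made, the share of its change in bond order that C3-O1 has made and the share of its change in bond order that C9-O1 has made, all at the transition state. As to position, the transition state is central in both members. On how evenly the four bonds change, the calculation finds that the synchronicity at the transition state of the hydrogen member, 0.52, is larger than that at the transition state of the methyl member, 0.44. For the two sides of the step, the calculation finds that the reaction energy in electronic energy at B3LYP-D3/TZVP in the gas phase (between the molecules of the two sides, each as the data set optimised it on its own) for the hydrogen member, 1.8 kcal/mol, is higher than that for the methyl member, -0.8 kcal/mol.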